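Where do the bonds change? In a ring of atoms, and the reaction as drawn names them: `O=[N+]([O-])/[CH:4]=[CH:3]/[CH:7]=[CH2:9].c1cc(C[CH:8]=[O:2])ccn1>>O=[N+]([O-])[C@@H:4]1[CH:3]=[CH:7][CH2:9][O:2][C@H:8]1Cc1ccncc1`. As drawn, from left to right, this step is a hetero-Diels-Alder reaction of a diene with a heterodienophile. At the saddle point the reacting atoms form a ring of six atoms, running from C8 through C4, C3, C7, C9 and O2 back to C8, and the shape there is exo.

What has to change along that ring? Two bonds form: C4-C8 is a new bond, and C9-O2 is a new bond. C8-O2 drops to a single bond. C4-C3 drops to a single bond, C7-C9 drops to a single bond, and C3-C7 rises to a double bond. The nitro group stays on C4, and C8 keeps its methylene link to the ring with nitrogen.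

A sceptic then asks where the saddle point itself comes from. The saddle point and the minima on both sides were optimised at B3LYP-D3(BJ)/def2-SVP, and each other level here is a single point on those geometries. Two questions stay open. How far does each of the other levels differ from the geometry's own? And what is the barrier at each of them? A barrier means nothing until its level is named. The level is B3LYP-D3(BJ)/def2-SVP in the gas phase, the energies are given in electronic energy and a barrier is counted from the separated molecules, unless something else is named.

Take the differences first, one level at a time, beginning with the first test. With B3LYP-D3(BJ)/def2-SVP as the reference, B3LYP/6-31G(d)//B3LYP-D3(BJ)/def2-SVP gives a barrier, counted from the separated molecules, that is 11.0 kcal/mol higher, in electronic energy in the gas phase. Then comes the second test. With B3LYP-D3(BJ)/def2-SVP as the reference, B3LYP-D3(BJ)/6-31G(d)//B3LYP-D3(BJ)/def2-SVP moves the barrier, counted from the separated molecules, by no more than 0.6 kcal/mol, in electronic energy in the gas phase: the two values count as about the same. Then comes the third test. With B3LYP-D3(BJ)/def2-SVP as the reference, ωB97X-D/def2-SVP//B3LYP-D3(BJ)/def2-SVP gives a barrier, counted from the separated molecules, that is 3.6 kcal/mol higher, in electronic energy in the gas phase.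

A difference still leaves the reader without the value itself, and the value is what has to be known next. Taken level by level, the barrier in electronic energy above the separated molecules in the gas phase, always with the saddle point and the minima on both sides as optimised at B3LYP-D3(BJ)/def2-SVP, comes to 13.9 kcal/mol at B3LYP-D3(BJ)/def2-SVP, 24.9 kcal/mol at B3LYP/6-31G(d), 13.3 kcal/mol at B3LYP-D3(BJ)/6-31G(d) and 17.5 kcal/mol at ωB97X-D/def2-SVP.

One quantity remains to be checked: the energy between the two sides of the step, at each of the same levels. The geometry's own level brings a reaction energy of -28.6 kcal/mol in electronic energy between the separate, relaxed molecules of the two sides at B3LYP-D3(BJ)/def2-SVP in the gas phase. The first test shows a reaction energy of -18.7 kcal/mol in electronic energy between the separate, relaxed molecules of the two sides at B3LYP/6-31G(d)//B3LYP-D3(BJ)/def2-SVP in the gas phase. The second test shows a reaction energy of -27.8 kcal/mol in electronic energy between the separate, relaxed molecules of the two sides at B3LYP-D3(BJ)/6-31G(d)//B3LYP-D3(BJ)/def2-SVP in the gas phase. The third test ends the series with a reaction energy of -34.4 kcal/mol in electronic energy between the separate, relaxed molecules of the two sides at ωB97X-D/def2-SVP//B3LYP-D3(BJ)/def2-SVP in the gas phase.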